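`CC(C)/[CH:5]=[S+:3]/[O-:6].c1ccc(C[C:4]#[CH:1])nc1>>CC(C)[C@H:5]1[S:3][O:6][CH:1]=[C:4]1Cc1ccccn1`

`CC(C)/[CH:5]=[S+:3]/[O-:6].COC(=O)CC[C:4]#[CH:1]>>COC(=O)CC[C:4]1=[CH:1][O:6][S:3][C@@H:5]1C(C)C`

Read from left to right, both reactions drawn here are of one class: each is a 1,3-dipolar cycloaddition of a sulfine (a thiocarbonyl oxide) to an alkyne.

Same in both: the sulfine, with the isopropyl group and one hydrogen on C5, C5 doubly bonded to S3, and S3 carrying O6. As drawn, S3 has the formal plus charge and O6 the formal minus. The other partner in each is a terminal alkyne, C4 triple-bonded to C1, with the hydrogen on C1 and a methylene on C4. The bond changes are the same too, noted once for the 2-pyridyl member and the (methoxycarbonyl)methyl member alike: C5-C4 forms and O6-C1 forms, C5-S3 drops to a single bond, and C4-C1 drops to a double bond. The one thing changed is what hangs on that methylene. In the 2-pyridyl member it carries a pyridine ring, attached through the ring carbon next to nitrogen; in the (methoxycarbonyl)methyl member it carries a second methylene ending in a methyl ester. Either way the changed group sits on an atom next to C4, one of the carbons that gains a bond, and touches no reacting atom directly. Each product is a neutral five-membered ring running C5, S3, O6, C1, C4, with the double bond between C1 and C4, the isopropyl group on C5 and the methylene on C4.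

Both media use one set of geometries, optimised in the gas phase; every barrier below is an electronic energy at B3LYP-D3(BJ)/def2-SVP; the zero of both barriers is the separated molecules; two barriers that lie 1.0 kcal/mol or less apart count as too close to call.

The 2-pyridyl member's barrier stands at 9.8 kcal/mol and the (methoxycarbonyl)methyl member's at 12.2 kcal/mol in the gas phase, a gap of 2.4 kcal/mol with the 2-pyridyl member as the lower.

In a conductor-like polarizable continuum model of acetonitrile one finds a barrier of 13.2 kcal/mol for the 2-pyridyl member and of 14.7 kcal/mol for the (methoxycarbonyl)methyl member: the two lie 1.5 kcal/mol apart, and the 2-pyridyl member has the lower barrier.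

The 2-pyridyl member's barrier moves by +3.4 kcal/mol from the gas phase to the conductor-like model of acetonitrile, the (methoxycarbonyl)methyl member's by +2.5 kcal/mol; the (methoxycarbonyl)methyl member's barrier less the 2-pyridyl member's makes a gap of +2.4 kcal/mol before the change and of +1.5 kcal/mol after, a move of 0.9 kcal/mol.

With 562 pairs of 457 reactions of this class counted, a barrier's move has a median size of 3.0 kcal/mol, a gap's move one of 0.4 kcal/mol, and eight of ten gaps move by no more than 1.0 kcal/mol; among the 276 pairs with a called gap in the gas phase the order is the same in the conductor-like model of acetonitrile for 221, the other way round for 1 and too close to call for 54; this pair is one of those counted.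

When a further pair of the class is taken up, the gap in the conductor-like model of acetonitrile is usually found within 1.0 kcal/mol of the gap in the gas phase; a single barrier is another matter: its median move, 3.0 kcal/mol, is at least twice the gap's, 0.4 kcal/mol; these numbers leave aside how near the continuum model comes to the truth.

For this pair the gap's move is 0.9 kcal/mol: within the 1.0 kcal/mol that covers eight cases of ten; the pair's order holds: the 2-pyridyl member has the lower barrier in the gas phase and in the conductor-like model of acetonitrile.

How often such an estimate holds was counted on some computed cases of the class; for further cases it may hold less often.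

Oxidised sulfur needs a larger basis than def2-SVP. Outside that comparison, on the same geometries, the more reliable ωB97M-V/def2-TZVP gives gas-phase barriers of 21.2 kcal/mol for the 2-pyridyl member and 23.0 kcal/mol for the (methoxycarbonyl)methyl member.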